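As drawn, `C[C:2]1=[C:7](C(F)(F)F)[C:10](=[O:1])[C:6](=[O:9])[O:5]1>>C[C:2]([C:7](C(F)(F)F)=[C:10]=[O:1])=[O:5].[C-:6]#[O+:9]` places a methyl group on C2 and a trifluoromethyl group on C7, the two carbons joined by the ring double bond, with carbonyl oxygens O1 on C10 and O9 on C6. The step drawn here, read from left to right, is a loss of carbon monoxide from a furan-2,3-dione to an alpha-oxoketene. The reactant `C[C:2]1=[C:7](C(F)(F)F)[C:10](=[O:1])[C:6](=[O:9])[O:5]1` is a five-membered ring of four carbons and one oxygen. Going round it from the oxygen, O5 is bonded to C2, C2 to C7, C7 to C10, C10 to C6, and C6 back to O5. The two carbonyl carbons C10 and C6 are neighbours, and C6 carries O5 as well as O9. C2 carries O5, the methyl group and the double bond to C7, while C7 carries the trifluoromethyl group and stands next to C10. Neither C6 nor C10 bears a substituent beyond its carbonyl oxygen. Two bonds break: O5-C6 and C6-C10. Both are ring bonds at C6, so the ring opens and C6 departs with O9. The products are the open-chain `C[C:2]([C:7](C(F)(F)F)=[C:10]=[O:1])=[O:5]` and carbon monoxide, `[C-:6]#[O+:9]`. In the chain, O5-C2 rises to a double bond, C7-C2 drops to a single bond and C10-C7 rises to a double bond. C6-O9 rises to a triple bond, with a formal negative charge on C6 and a formal positive charge on O9. C2 now bears O5 as a ketone oxygen beside its methyl group, C7 links C2 to C10 and keeps the trifluoromethyl group, and C10 has two neighbours, C7 and O1, as the ketene carbon. Barriers from the reactant at its lowest located minimum, in electronic energy, in the gas phase, on geometries optimised at B3LYP-D3(BJ)/def2-SVP. The barrier of this step: 29.0 kcal/mol at B3LYP/def2-SVP; 28.3 kcal/mol at B3LYP-D3(BJ)/def2-SVP; the move, -0.7 kcal/mol. In its class, 219 steps computed alike, the same change comes to -0.5 kcal/mol in the median and to between -1.0 kcal/mol and -0.2 kcal/mol in eight of ten: this step lies inside that span. Between B3LYP/def2-SVP and B3LYP-D3(BJ)/def2-SVP the class's median move is small, -0.5 kcal/mol: on a next step of this class computed alike it is the allowance that counts: 0.5 kcal/mol around the barrier at B3LYP/def2-SVP with the median added, as in eight of ten or more of these steps. This step's own sum, 28.5 kcal/mol, misses its barrier at B3LYP-D3(BJ)/def2-SVP by 0.2 kcal/mol: within the allowance.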